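Notes to self: azide plus terminal alkyne, the regiochemistry as drawn.

In `Fc1cccc([N:4]=[N+:8]=[N-:7])c1`, N4 carries a benzene ring with fluorine meta to the azide. N8 is the central nitrogen with the formal positive charge, and N7 is the terminal nitrogen with the formal negative charge. In `c1cc([C:1]#[CH:9])co1`, C1 carries a furan ring, while C9 is the alkyne end and carries only hydrogen.

Two bonds form on the way to `Fc1cccc(-[n:4]2[n:8][n:7][c:1](-c3ccoc3)[cH:9]2)c1`: N4-C9 and N7-C1. The product has a five-membered ring of three nitrogens and two carbons. In that ring C9 stands between N4 and C1, keeps its hydrogen, and has the two aryl groups on its neighbours.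

As drawn, from left to right, this step is a 1,3-dipolar cycloaddition of an azide to an alkyne.

The saddle point and the minima on both sides were optimised at B3LYP-D3(BJ)/def2-SVP in the gas phase, and every other level here is a single point on those geometries. Two questions for this one saddle point. How high is the barrier to reach it? And how far does that number differ from level to level?

Unless the sentence names something else, read every energy as electronic energy at B3LYP-D3(BJ)/def2-SVP in the gas phase and every barrier as measured from the separated molecules.

Shifts come ahead of the barriers themselves. Start with the level that keeps the basis set of the geometry's own level: in electronic energy in the gas phase, the change from B3LYP-D3(BJ)/def2-SVP to B3LYP/def2-SVP//B3LYP-D3(BJ)/def2-SVP raises the barrier, counted from the separated molecules, by 5.7 kcal/mol. Next, the basis set is the thing exchanged: in electronic energy in the gas phase, the change from B3LYP-D3(BJ)/def2-SVP to B3LYP-D3(BJ)/def2-TZVP//B3LYP-D3(BJ)/def2-SVP raises the barrier, counted from the separated molecules, by 3.6 kcal/mol. The following two levels share one functional and differ in basis set. For the first of that pair, in electronic energy in the gas phase, the change from B3LYP-D3(BJ)/def2-SVP to M06-2X/6-311+G(d,p)//B3LYP-D3(BJ)/def2-SVP raises the barrier, counted from the separated molecules, by 6.0 kcal/mol. For the second, in electronic energy in the gas phase, the change from B3LYP-D3(BJ)/def2-SVP to M06-2X/6-31G(d)//B3LYP-D3(BJ)/def2-SVP raises the barrier, counted from the separated molecules, by 4.1 kcal/mol. The remaining level brings in a third functional: in electronic energy in the gas phase, the change from B3LYP-D3(BJ)/def2-SVP to ωB97M-V/def2-TZVP//B3LYP-D3(BJ)/def2-SVP raises the barrier, counted from the separated molecules, by 5.8 kcal/mol.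

Now the barriers themselves, in the same order, with the geometry's own level at the head. Keeping the structures of the saddle point and of the minima on both sides as B3LYP-D3(BJ)/def2-SVP gave them, the barrier in electronic energy above the separated molecules in the gas phase is 14.7 kcal/mol at B3LYP-D3(BJ)/def2-SVP, 20.4 kcal/mol at B3LYP/def2-SVP, 18.3 kcal/mol at B3LYP-D3(BJ)/def2-TZVP, 20.7 kcal/mol at M06-2X/6-311+G(d,p), 18.8 kcal/mol at M06-2X/6-31G(d) and 20.5 kcal/mol at ωB97M-V/def2-TZVP.

One more question, on the two ends of the path: what energy separates the azide and alkyne from the product at each level? The series opens with a reaction energy of -71.1 kcal/mol at B3LYP-D3(BJ)/def2-SVP in the gas phase, in electronic energy, between the separate, relaxed molecules of the two sides. Then comes a reaction energy of -65.2 kcal/mol at B3LYP/def2-SVP//B3LYP-D3(BJ)/def2-SVP in the gas phase, in electronic energy, between the separate, relaxed molecules of the two sides. The exchanged basis set gives a reaction energy of -63.5 kcal/mol at B3LYP-D3(BJ)/def2-TZVP//B3LYP-D3(BJ)/def2-SVP in the gas phase, in electronic energy, between the separate, relaxed molecules of the two sides. The pair sharing one functional has a reaction energy of -70.4 kcal/mol at M06-2X/6-311+G(d,p)//B3LYP-D3(BJ)/def2-SVP in the gas phase, in electronic energy, between the separate, relaxed molecules of the two sides, and beside it a reaction energy of -76.3 kcal/mol at M06-2X/6-31G(d)//B3LYP-D3(BJ)/def2-SVP in the gas phase, in electronic energy, between the separate, relaxed molecules of the two sides. The series closes with a reaction energy of -71.5 kcal/mol at ωB97M-V/def2-TZVP//B3LYP-D3(BJ)/def2-SVP in the gas phase, in electronic energy, between the separate, relaxed molecules of the two sides.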